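`CC[S:1]([CH2:4][CH3:3])=[N:8]C(=O)c1ccoc1`

Reading the drawing at the reacting atoms: S1 carries two ethyl groups and a double bond to N8, and N8 carries an acyl group whose carbonyl carbon is attached to a furan ring. The step to work through, with labels on the reacting atoms: `CC[S:1]([CH2:4][CH3:3])=[N:8]C(=O)c1ccoc1>>[CH2:3]=[CH2:4].CC[S:1][NH:8]C(=O)c1ccoc1`. The step drawn here, read from left to right, is a syn elimination of a sulfilimine over five centres, the nitrogen taking the beta hydrogen, giving an alkene and a sulfenamide. The left side is one molecule, the sulfilimine `CC[S:1]([CH2:4][CH3:3])=[N:8]C(=O)c1ccoc1`. One of its ethyl groups is the reacting one: C4 is bonded to S1 and holds two hydrogens, and C3, the methyl carbon of that group, holds H3 and two further hydrogens. The furan ring has five atoms, one of them oxygen, and the ring carbon bearing the carbonyl group has no bond to that oxygen. The right side is two molecules. `[CH2:3]=[CH2:4]` is ethene, made of C3 and C4 alone, each with two hydrogens. `CC[S:1][NH:8]C(=O)c1ccoc1` is the sulfenamide: S1 has one ethyl group and a single bond to N8, and N8 holds the former H3 and the acyl group. New on the product side is H3-N8, as H3 passes from C3 to N8. Gone are H3-C3 and C4-S1. C3-C4 rises to a double bond. The link between S1 and N8 is drawn double on the left and single on the right. Each reaction energy is taken between the separate, relaxed molecules of the two sides; both levels are run on one set of geometries, from B3LYP-D3(BJ)/def2-SVP; electronic energies in the gas phase are used throughout. At B3LYP-D3(BJ)/def2-SVP this step's reaction energy is 2.3 kcal/mol; at ωB97M-V/def2-TZVP it is 5.8 kcal/mol; the shift is +3.5 kcal/mol. Within the class, over 95 counted steps, shifts run from +3.8 kcal/mol to +5.8 kcal/mol in eight cases of ten, with a median of +4.6 kcal/mol; this step is among those counted and lies under that span. On a further step of the class, add 4.6 kcal/mol to its reaction energy at B3LYP-D3(BJ)/def2-SVP to estimate the one at ωB97M-V/def2-TZVP, allowing 1.2 kcal/mol, as far as that span reaches from the median; the margin tells how well the one level can stand in for the other in this class, not how accurate either is. Applied to this step, the rule turns 2.3 kcal/mol into 6.9 kcal/mol (plus 4.6 kcal/mol), where ωB97M-V/def2-TZVP gives 5.8 kcal/mol; the difference, 1.1 kcal/mol, is inside the margin; if the 4.6 kcal/mol is left out, the gap comes to 3.5 kcal/mol; a step beyond the span's end nearer the median can still lie inside the margin, which is the span's longer side.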